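The question: how high is the barrier for this union of two ketenes, how long are the two new bonds at the transition state, and where on the path does that transition state stand?

The forecaster reasoned that the substituents would decide which of the two new bonds leads.

The step drawn here, read from left to right, is a [2+2] cycloaddition of two ketenes to a 4-alkylidene beta-lactone (the diketene type).

Partner A is `[O:4]=[C:5]=CCl`, which bears O4 and C5, and partner B is `O=[C:3]=[CH:9]C(F)(F)F`, which bears C3 and C9.

The structures fix what has to happen. C9-C5 and C3-O4 are the new bonds, and the product as drawn holds a ring of four atoms. C9-C3 drops to a single bond, and C5-O4 drops to a single bond as well. C3 keeps its double bond to the unlabelled oxygen. C5 keeps its double bond to the carbon that bears chlorine. C9 ends up with its hydrogen and its trifluoromethyl group, joined to both C3 and C5.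

The forecaster reasoned that the trifluoromethyl group on C9 would pull electron density through the cumulene. It reasoned that C3 would be an unusually hard electrophile and that C9 would be a poor nucleophile. On partner A the forecaster mistook O4 for the most nucleophilic site, which in a ketene is the terminal carbon, here the one that bears chlorine. The chlorine was expected to leave the nucleophilicity of O4 largely intact. On that view, the natural first contact should be O4 reaching into the empty in-plane orbital at C3. The forecaster pictured C9-C5 closing later, joining the weak nucleophile C9 to the electrophilic central carbon C5. It concluded that C3-O4 would be well advanced at the transition state and that C9-C5 would still be long. The forecaster expected the transition state to be central, in the middle of the path and near neither end. For the height, the forecaster thought that the four-membered ring building up at the transition state should cost energy. It reasoned that the strongly polarised partner B should make the leading attack cheaper than in an unsubstituted pair. The chlorine was expected to add a little further polarisation on partner A. From these costs the forecaster inferred what the electronic barrier above the complex of the two partners would be.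

Now the calculation, and the energies come first. Unless something else is named, an energy here is an electronic energy at ωB97M-V/def2-TZVP on geometries from B3LYP-D3(BJ)/def2-SVP in the gas phase, and a barrier is counted from the complex of the two partners. For the step as a whole the calculation has a reaction energy in electronic energy between the minima at the two ends of the path at ωB97M-V/def2-TZVP//B3LYP-D3(BJ)/def2-SVP in the gas phase that comes to -28.0 kcal/mol. The climb appears in one form as a barrier in electronic energy above the separated molecules at B3LYP-D3(BJ)/def2-SVP in the gas phase that comes to 20.7 kcal/mol. The height asked for is a barrier in electronic energy above the complex of the two partners at ωB97M-V/def2-TZVP//B3LYP-D3(BJ)/def2-SVP in the gas phase that comes to 26.3 kcal/mol. The blind forecast of 20.0 kcal/mol for the barrier in electronic energy above the complex of the two partners at ωB97M-V/def2-TZVP//B3LYP-D3(BJ)/def2-SVP in the gas phase was 6.3 kcal/mol too low.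

The partners pay for reaching the transition state in distortion: the electronic distortion energy of partner B at B3LYP-D3(BJ)/def2-SVP in the gas phase, 12.4 kcal/mol, is smaller than that of partner A, 20.6 kcal/mol. Set against this stands an electronic interaction energy of -12.2 kcal/mol between the two distorted partners at the transition state at B3LYP-D3(BJ)/def2-SVP in the gas phase.

Next come the two new bonds. The ring's carbon-carbon bond comes to C9-C5 at 1.51 Å at the product end of the path, and the optimised structure has C9-C5 at 1.87 Å at the transition state. The forecast of 2.40 Å for C9-C5 was 0.53 Å too long. For the carbon-oxygen closure the calculation pairs C3-O4 at 1.39 Å at the product end of the path with C3-O4 at 2.26 Å at the transition state. The forecast of 1.85 Å for C3-O4 was 0.41 Å too short.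

What remains is the electronic side and the place on the path. The bond orders are of Wiberg's kind, in the IAO basis and the charges are IAO charges, at B3LYP-D3(BJ)/def2-SVP. Among the frontier orbitals, the gap from the HOMO of partner A to the LUMO of partner B at B3LYP-D3(BJ)/def2-SVP, 4.5 eV, is smaller than the gap from the HOMO of partner B to the LUMO of partner A at B3LYP-D3(BJ)/def2-SVP, 5.5 eV. As for charge, partner B has given up 0.34 e of charge at the transition state, and partner A has taken up 0.34 e of charge at the transition state. The two forming bonds carry a bond order of 0.51 for C9-C5 at the transition state and a bond order of 0.16 for C3-O4. The two bonds drawn double in the partners stand at a bond order of 1.27 for C9-C3 and a bond order of 1.54 for C5-O4. The path runs in one stage. On the sequence, along the path C9-C5 changes before C3-O4. C9-C5 has covered 51% of the way to its product bond order at the transition state, and C3-O4 has covered 16% of the way to its product bond order. On average the two forming bonds stand at 33% of their change in bond order. The blind forecast that the transition state would be central does not hold: the transition state is early.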